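`c1ccc([C:6]([CH:1]=[C:2]=[O:5])=[O:10])cc1.CO[C:4]#[CH:8]>>CO[c:4]1[o:10][c:6](-c2ccccc2)[cH:1][c:2](=[O:5])[cH:8]1`

`c1ccc([C:6]([CH:1]=[C:2]=[O:5])=[O:10])cc1.Cl[C:4]#[CH:8]>>Cl[c:4]1[o:10][c:6](-c2ccccc2)[cH:1][c:2](=[O:5])[cH:8]1`

The two reactions shown share their class: either one, taken from left to right as drawn, is a [4+2] cycloaddition of an alpha-oxoketene with an alkyne to a 4H-pyran-4-one.

The methoxy member and the chloro member share one partner on the left-hand side, the alpha-oxoketene. In this molecule C6 carries the phenyl ring, has a double bond to O10 and a single bond to C1. C1 has a double bond to C2, and C2 has a double bond to O5. The other partner on the left is in each case a terminal alkyne, with a triple bond between C4 and C8 and a hydrogen on C8.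

The right-hand side of each reaction is a single molecule with a six-membered ring. Going round the ring from the oxygen, the atoms are O10, C6, C1, C2, C8 and C4, and C4 joins back to O10. Two bonds form, O10-C4 and C2-C8, and these close the ring. Every pair of atoms bonded on the left is still bonded on the right, so what goes is multiple bonding. O10-C6 drops to a single bond, and so does C1-C2. C4-C8 is triple on the left and double on the right. C6-C1 rises to a double bond.

The one group that changes is the group on C4: a methoxy group, attached through its oxygen, in the methoxy member, and a chlorine atom in the chloro member. On both sides it sits directly on C4, an atom whose bonds change. On the left, C4 is the alkyne carbon without a hydrogen. On the right, C4 is the ring carbon between O10 and C8.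

Only the level changes; the reaction energies stay electronic and in the gas phase; two reaction energies within 1.0 kcal/mol of each other are too close to call; otherwise the more negative one is named as the lower; at neither level is a structure relaxed again: reactants and products stand as optimised at B3LYP-D3(BJ)/def2-SVP; one definition serves both members: right-hand side less left-hand side, taken between the separate, relaxed molecules of the two sides.

The methoxy member's reaction energy at B3LYP/def2-SVP amounts to -69.9 kcal/mol, the chloro member's to -62.1 kcal/mol; the methoxy member's reaction energy is the lower of the two, by 7.8 kcal/mol.

Taken at B3LYP-D3(BJ)/def2-SVP, the reaction energy is -75.8 kcal/mol in the methoxy member's case and -67.9 kcal/mol in the chloro member's; the two differ by 7.9 kcal/mol, with the methoxy member the lower.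

On paper, the chloro member's reaction forwards and the methoxy member's backwards add up to an exchange, whose energy is the chloro member's reaction energy less the methoxy member's.

On going from B3LYP/def2-SVP to B3LYP-D3(BJ)/def2-SVP the reaction energy of the methoxy member shifts by -5.9 kcal/mol, the one of the chloro member by -5.8 kcal/mol; the difference reads +7.8 kcal/mol at B3LYP/def2-SVP and +7.9 kcal/mol at B3LYP-D3(BJ)/def2-SVP and so changes by 0.1 kcal/mol.

For 333 pairs from 229 reactions of the class, signs aside, the median is 6.0 kcal/mol for a reaction energy's shift and 0.3 kcal/mol for a difference's change, and 0.9 kcal/mol bounds the change in eight pairs out of ten; for the 228 pairs that can be ranked at B3LYP/def2-SVP, the ranking at B3LYP-D3(BJ)/def2-SVP is the same in 212, reversed in none and too close to call in 16; that count includes this pair.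

Given a further pair from this class, the difference at B3LYP/def2-SVP is kept as the estimate at B3LYP-D3(BJ)/def2-SVP, with 0.9 kcal/mol either way covering eight cases out of ten; the ranking is kept in 212 of 228 ranked pairs; the 0.3 kcal/mol of a difference compares with 6.0 kcal/mol for a reaction energy on its own: at least double; the counts compare one setting with the other and give no verdict on either level.

This pair: a change of 0.1 kcal/mol in the difference, within the 0.9 kcal/mol that covers eight pairs in ten; and the methoxy member keeps the lower reaction energy from B3LYP/def2-SVP to B3LYP-D3(BJ)/def2-SVP.

How often such an estimate holds was counted on some computed cases of the class; for further cases it may hold less often.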